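`CC1(C)[CH:7]=[CH:1][CH:2]=[CH:3]1.C[C:9]#[C:6]C#N`

You have two bonds to make here, C7-C9 and C3-C6, and the reaction as drawn shows where they go: `CC1(C)[CH:7]=[CH:1][CH:2]=[CH:3]1.C[C:9]#[C:6]C#N>>CC1(C)[C@H:7]2[CH:1]=[CH:2][C@@H:3]1[C:6](C#N)=[C:9]2C`. As drawn, from left to right, this step is a Diels-Alder reaction with an alkyne as the dienophile. What is the diene? It is `CC1(C)[CH:7]=[CH:1][CH:2]=[CH:3]1`, a five-membered carbon ring with the double bonds C7-C1 and C2-C3; a carbon bearing two methyl groups joins C7 to C3 and closes the ring. And the alkyne? It is `C[C:9]#[C:6]C#N`, with the triple bond C9-C6; C9 bears a methyl group and C6 a cyano group. What happens to the bonds already there? C7-C1 drops to a single bond, C2-C3 drops to a single bond, C1-C2 rises to a double bond, and C9-C6 drops to a double bond. What is new in the product, `C[C:9]1=[C:6](C#N)[C@H:3]2[CH:2]=[CH:1][C@@H:7]1C2(C)C`? You now find a six-membered ring through C7, C1, C2, C3, C6 and C9, bridged across C7 and C3 by the carbon with the two methyl groups. C6 carries the cyano group and C9 the methyl group on the double bond of that ring, and C7 and C3 each keep one hydrogen. Barriers from the separated molecules, in electronic energy, in the gas phase, on geometries optimised at B3LYP-D3(BJ)/def2-SVP. At B3LYP-D3(BJ)/def2-SVP this step's barrier is 16.2 kcal/mol, at B3LYP-D3(BJ)/def2-TZVP 19.2 kcal/mol: a move by +3.0 kcal/mol. Eight of ten of the 377 steps of its class computed alike show a move between +2.1 kcal/mol and +4.0 kcal/mol, with a median of +2.9 kcal/mol: this step lies inside that span. On a next step computed alike the B3LYP-D3(BJ)/def2-SVP barrier and the class's median together estimate the barrier that B3LYP-D3(BJ)/def2-TZVP would give, allowance 1.1 kcal/mol: no fewer than eight of ten counted steps lay within the allowance. Left as it stands, this step's 16.2 kcal/mol at B3LYP-D3(BJ)/def2-SVP lies 3.0 kcal/mol from its barrier at B3LYP-D3(BJ)/def2-TZVP; the median puts the sum at 19.1 kcal/mol, a distance of 0.1 kcal/mol: within the allowance. This step is one of the 377 steps counted.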